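The ring to look at is the one that the reacting atoms make at the saddle point, five atoms in all, in the step `C/[N:5]=[N+:8](\C)[N-:2]C(=O)C(F)(F)F.c1csc([C:6]#[CH:4])c1>>C[N:5]1[N:8](C)[N:2](C(=O)C(F)(F)F)[C:6](c2cccs2)=[CH:4]1`. Three of those atoms are the nitrogen chain N5, N8 and N2 of `C/[N:5]=[N+:8](\C)[N-:2]C(=O)C(F)(F)F`; the other two are the alkyne carbons C6 and C4 of `[CH:4]#[C:6]c1cccs1`. I read the chain from one end to the other. N5 carries a methyl group and is double-bonded to N8. N8 carries the other methyl group and a formal positive charge. N2 carries a formal negative charge and the trifluoroacetyl group, and it has a single bond to N8. The ends of the chain are N5 and N2. The alkyne is a plain drawing too: C4 is the terminal carbon with its hydrogen, C6 is the inner carbon with the thiophene ring on it, and C4-C6 is a triple bond. Two pairings of chain ends and alkyne carbons can be drawn. The product as drawn, `C[N:5]1[CH:4]=[C:6](c2cccs2)[N:2](C(=O)C(F)(F)F)[N:8]1C`, has the pairing that joins N5 to C4 and N2 to C6. So N5-C4 forms and N2-C6 forms in the same step, and a ring closes through N5, N8, N2, C6 and C4. The three nitrogens stay in a row, but N5-N8 drops to a single bond, and the formal charges on N8 and N2 are gone in the product. N2 now has three single bonds: to N8, to C6 and to the carbonyl carbon of the trifluoroacetyl group. C4-C6 stands as a double bond in the product, with the hydrogen on C4 and the thiophene ring on C6. Nothing leaves: every atom of both partners is in the product. How high is the barrier to that ring of reacting atoms?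

Energies are electronic, at B3LYP-D3(BJ)/def2-SVP; the barrier is counted from the complex of the two partners; each number in a solvent rests on single points at the gas-phase geometries and is set against the gas phase; 0.5 kcal/mol or less counts as about the same. The saddle point in question is the one that joins N5 to C4 and N2 to C6. The calculation finds a barrier of 13.8 kcal/mol in the gas phase. The methyl groups on N5 and N8 come through the step unchanged. With the conductor-like model, acetonitrile raises the barrier by 0.8 kcal/mol; toluene raises it by 0.5 kcal/mol: the second counts as about the same as in the gas phase. With SMD, acetonitrile raises the barrier by 0.6 kcal/mol; toluene raises it by 0.1 kcal/mol: the second counts as about the same as in the gas phase. Which of the two continuum models is used, the conductor-like one or SMD, moves the barrier by no more than 0.5 kcal/mol for either solvent. By charge is meant the IAO charge. The labelled atoms are N5, N8 and N2 of the nitrogen chain and C4 and C6 of the alkyne: N5-C4 and N2-C6 form, N5-N8 drops to a single bond and C4-C6 drops to a double bond. Signs aside, the labelled atoms bear 0.27 e less charge at the transition state than at the reactant end of the path. Take 100 steps computed alike whose labelled atoms bear over 0.10 e less charge, signs aside, at the transition state: acetonitrile in the conductor-like model lowers the barrier in 31 of them, leaves it about the same in 35 and raises it in 34; this step is among the 34 with the higher barrier; in SMD acetonitrile raises this step's barrier.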